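`C[C:9]1(O)[C:5](=[CH2:3])C=N[CH:7]1[NH2:2]`

Which bonds between H2, N2, C7, C9, C5 and C3 have to be made and broken in `C[C:9]1(O)[C:5](=[CH2:3])C=N[CH:7]1[NH2:2]>>[H]\[N:2]=[CH:7]/N=C\[C:5]([CH3:3])=[C:9](/C)O`? A carbon-hydrogen bond forms, a carbon-carbon bond breaks, a hydrogen-nitrogen bond breaks, a carbon-carbon single bond becomes a double bond, a carbon-nitrogen single bond becomes a double bond and a carbon-carbon double bond becomes a single bond: this step and the other members of its class, steps that start from one molecule, taken from two public data sets and computed anew, share this pattern of bonds. Of a structure only the changing bonds, and which of them have an atom in common, decide on membership; 10 non-hydrogen atoms is the largest member's size.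

What is the reactant? It is a five-membered ring of C9, C5, an unlabelled carbon, an unlabelled nitrogen and C7, with a double bond between the two unlabelled ring atoms. C9 bears a methyl group and a hydroxyl group. C5 bears the exocyclic methylene C3. C7 bears one hydrogen and the amino group of N2, and H2 is one of the two hydrogens on N2.

Which atoms do the changes connect? H2 passes from N2 to C3: N2-H2 breaks and C3-H2 forms. C9-C7 breaks, between the ring atoms that carry the hydroxyl and amino groups. C7-N2 rises to a double bond, C9-C5 rises to a double bond and C3-C5 drops to a single bond. At the saddle point the reacting atoms H2, C3, C5, C9, C7 and N2 form a ring of six atoms.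

What is new in the product? It is an open chain. C3 is now a methyl group on C5, C9 carries its hydroxyl group on the new double bond to C5, and N2, left with one hydrogen, is doubly bonded to C7.

Both barriers are electronic energies in the gas phase, counted from the minimum at the reactant end of the path, on geometries from B3LYP-D3(BJ)/def2-SVP. 63.5 kcal/mol at B3LYP/def2-SVP, 61.4 kcal/mol at B3LYP-D3(BJ)/def2-SVP: this step's barrier moves by -2.1 kcal/mol between the two. The 62 steps of its class computed alike show -0.8 kcal/mol in the median for that change, eight of ten between -1.5 kcal/mol and -0.2 kcal/mol: this step lies under the lower end of that span. Take the barrier at B3LYP/def2-SVP of a next step computed alike and add the median of its class; the barrier at B3LYP-D3(BJ)/def2-SVP should lie within 0.7 kcal/mol of that: the sum lay that near in eight of ten or more of the steps counted. If nothing is added, this step's barrier at B3LYP/def2-SVP is 2.1 kcal/mol off the one at B3LYP-D3(BJ)/def2-SVP; with the median added the sum reads 62.7 kcal/mol and misses by 1.3 kcal/mol: outside the allowance. The 62 steps counted include this step.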